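`CS[CH:8]=[C:5]=O.FC(F)(F)c1cccc([CH:7]=[O:2])c1>>CS[C@H:8]1[C:5](=O)[O:2][C@@H:7]1c1cccc(C(F)(F)F)c1`

`O=[C:5]=[CH:8]F.FC(F)(F)c1cccc([CH:7]=[O:2])c1>>O=[C:5]1[C@@H:8](F)[C@H:7](c2cccc(C(F)(F)F)c2)[O:2]1`

The two reactions shown share their class: either one, taken from left to right as drawn, is a [2+2] cycloaddition of a ketene with a carbonyl compound to a beta-lactone.

The single change between the two structures is the group on C8: a methylthio group in the methylthio member, a fluorine atom in the fluoro member. On the left-hand side of each reaction stand two separate molecules. One is the ketene, in which C8 carries the varied group and a hydrogen and is doubly bonded to C5. The other is an aromatic aldehyde with a trifluoromethyl group on the ring, in which C7 is doubly bonded to O2. The right-hand side of each reaction is a single molecule, a beta-lactone with a four-membered ring. That ring runs from C8 through C5 and O2 to C7 and back to C8. The changes of bonding are the same in both members. C8-C7 is a new bond, and C5-O2 is a new bond. C8-C5, double on the left-hand side, drops to a single bond. C7-O2, double on the left-hand side, drops to a single bond. No pair of atoms bonded on the left-hand side ends unbonded on the right-hand side. The varied group sits directly on C8, an atom whose bonds change: on the left-hand side at the end of the ketene, on the right-hand side on a ring carbon between C5 and C7. In the methylthio member sulfur is the atom bonded to C8, and it carries the methyl group; in the fluoro member fluorine is bonded to C8.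

What is compared throughout is the electronic reaction energy at B3LYP-D3(BJ)/def2-SVP; the four numbers rest on the structures optimised in the gas phase; reaction energies are ranked with their signs, the more negative being the lower, and not ranked at 1.0 kcal/mol or less apart; right-hand side less left-hand side, taken between the separate, relaxed molecules of the two sides: that is either member's reaction energy.

In the gas phase the reaction energy of the methylthio member is -27.9 kcal/mol and that of the fluoro member -39.7 kcal/mol; the fluoro member's reaction energy is the lower of the two, by 11.8 kcal/mol.

In a conductor-like polarizable continuum model of toluene the methylthio member shows a reaction energy of -28.2 kcal/mol, the fluoro member one of -39.8 kcal/mol: the fluoro member is lower in reaction energy by 11.6 kcal/mol.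

The fluoro member's reaction energy less the methylthio member's equals the energy of an exchange on paper, in which the fluoro member's reaction runs forwards and the methylthio member's backwards.

On going from the gas phase to the conductor-like model of toluene the reaction energy of the methylthio member shifts by -0.3 kcal/mol, the one of the fluoro member by -0.1 kcal/mol: the difference goes from -11.8 kcal/mol to -11.6 kcal/mol, a change of 0.2 kcal/mol.

For this class the count runs over 461 pairs, which draw on 357 reactions: 0.2 kcal/mol is the median size of a difference's change, 0.2 kcal/mol that of a reaction energy's shift; in eight pairs out of ten the change is 0.4 kcal/mol or less; a lower member can be named in the gas phase in 393 pairs: in the conductor-like model of toluene the same member is lower in 387, the other in none, and the call is too close in 6; this pair is part of that count.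

On a further pair from this class, estimate the difference in the conductor-like model of toluene by the one in the gas phase; eight times out of ten the two lie within 0.4 kcal/mol; the ranking is kept in 387 of 393 ranked pairs; here the difference is no steadier than a single reaction energy, whose median shift is 0.2 kcal/mol against 0.2 kcal/mol; whether the continuum model is right in itself, these counts do not say.

For this pair the rule is off by 0.2 kcal/mol, a miss within the 0.4 kcal/mol that covers eight pairs in ten; in the gas phase as in the conductor-like model of toluene, the lower reaction energy belongs to the fluoro member.

How often such an estimate holds was counted on some computed cases of the class; for further cases it may hold less often.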